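Across `O=[C:9]=[CH:7]/[CH:8]=[C:3](/c1ccc(Br)cc1)[CH:5]=[CH2:4]>>O=[C:9]1[CH2:4][CH:5]=[C:3](c2ccc(Br)cc2)[CH:8]=[CH:7]1` the one bond to be made is C9-C4, and the bonds to be reordered are those of the carbon chain that links these two atoms. The step drawn here, read from left to right, is a six-electron ring closure of a dienylketene to a cyclohexa-2,4-dienone. The reactant `[CH2:4]=[CH:5]/[C:3](=[CH:8]\[CH:7]=[C:9]=O)c1ccc(Br)cc1` is an open chain of six carbons. At one end stands the ketene carbon C9, which bears the oxygen and is doubly bonded to C7. At the other end stands C4, a methylene carbon with two hydrogens, doubly bonded to C5. Between them, C7, C8 and C5 each carry one hydrogen, and C3 bears a phenyl ring with bromine in the para position. The C8-C3 double bond is drawn with C7 and C5 on the same side. C9-C7, C8-C3 and C5-C4 each drop to a single bond, while C7-C8 and C3-C5 each rise to a double bond. The new C9-C4 bond closes the six-membered ring of the product `O=[C:9]1[CH:7]=[CH:8][C:3](c2ccc(Br)cc2)=[CH:5][CH2:4]1`, in which C9 is a ketone carbon and C4 a ring methylene. Geometries from B3LYP-D3(BJ)/def2-SVP; on them electronic energies in the gas phase, barriers from the minimum at the reactant end of the path. +1.0 kcal/mol: by so much this step's barrier moves from B3LYP-D3(BJ)/def2-SVP, 6.8 kcal/mol, to B3LYP-D3(BJ)/def2-TZVP, 7.8 kcal/mol. That move has a median of +1.0 kcal/mol in its class (62 steps computed alike) and runs from +0.8 kcal/mol to +1.2 kcal/mol in eight of ten: this step lies inside that span. For a next step computed alike expect the barrier at B3LYP-D3(BJ)/def2-TZVP within 0.2 kcal/mol of its barrier at B3LYP-D3(BJ)/def2-SVP plus the class's median: the sum lay that near in eight of ten or more of the steps counted. This step's own barriers, 6.8 kcal/mol at B3LYP-D3(BJ)/def2-SVP and 7.8 kcal/mol at B3LYP-D3(BJ)/def2-TZVP, differ by 1.0 kcal/mol; once the median is added the distance is 0.0 kcal/mol (the sum: 7.8 kcal/mol): within the allowance. This step is one of the 62 steps counted.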